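Dimethylcarbamoyl member: `CN(C)C(=O)[C:1]1=[N:3][C@@H:9](C)[CH2:7]1>>CN(C)C(=O)[C:1](=[CH2:7])/[N:3]=[CH:9]/C`

Pentafluorophenyl member: `C[C@@H:9]1[CH2:7][C:1](c2c(F)c(F)c(F)c(F)c2F)=[N:3]1>>C/[CH:9]=[N:3]/[C:1](c1c(F)c(F)c(F)c(F)c1F)=[CH2:7]`

The two reactions shown share their class: either one, taken from left to right as drawn, is a four-electron ring opening of a 1-azetine.

One group differs between the two reactions, the group on C1: a dimethylcarbamoyl group in the dimethylcarbamoyl member, a pentafluorophenyl group in the pentafluorophenyl member. The dimethylcarbamoyl member has it bonded to C1 through its carbonyl carbon, the pentafluorophenyl member through a ring carbon of the group.

Left-hand side of each reaction: a four-membered ring of C1, N3, C9 and C7. C1 and N3 are joined by a double bond, C7 is a methylene carbon bonded to C1 and C9, and C9 carries a methyl group and is a stereocentre.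

Right-hand side of each reaction: an open chain running C7, C1, N3, C9, with the ring gone. Note for later: the right-hand side has no bond between atoms that were unbonded on the left-hand side. C7-C9 breaks. C1-N3 drops to a single bond. C7-C1 rises to a double bond. N3-C9 rises to a double bond, and C9 is no stereocentre on this side.

Position of the changed group: on C1 on both sides, directly on an atom whose bonds change. On the left-hand side that atom is the ring carbon double-bonded to N3; on the right-hand side it is the chain carbon double-bonded to C7 and single-bonded to N3.

What is compared throughout is the electronic reaction energy at B3LYP-D3(BJ)/def2-SVP; reactants and products keep their gas-phase structures, and the solvent model is applied to these in a single-point calculation; lower means more negative or less positive, and a lower member is named only where the two differ by more than 1.0 kcal/mol; both reaction energies are defined alike: the difference between the reactant and the product, each at its lowest located minimum, with the left-hand side subtracted.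

The dimethylcarbamoyl member's reaction energy in the gas phase amounts to -4.8 kcal/mol, the pentafluorophenyl member's to -5.0 kcal/mol; neither is named as the lower, since 0.2 kcal/mol is too close to call.

In a conductor-like polarizable continuum model of acetonitrile, -5.4 kcal/mol is computed as the reaction energy of the dimethylcarbamoyl member, -4.2 kcal/mol as that of the pentafluorophenyl member: the dimethylcarbamoyl member is lower in reaction energy by 1.2 kcal/mol.

The difference, the pentafluorophenyl member's reaction energy less the dimethylcarbamoyl member's, is itself a reaction energy: that of a formal exchange, the pentafluorophenyl member's reaction run forwards and the dimethylcarbamoyl member's run backwards.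

As the medium changes, the dimethylcarbamoyl member's reaction energy shifts by -0.6 kcal/mol, the pentafluorophenyl member's by +0.8 kcal/mol: the difference goes from -0.2 kcal/mol to +1.2 kcal/mol, a change of 1.4 kcal/mol.

From 264 reactions of this class 313 pairs were formed and counted: a pair's difference changes by a median of 0.4 kcal/mol, against 0.9 kcal/mol for a reaction energy alone, both as sizes; in eight pairs out of ten the change is 0.8 kcal/mol or less; ranking is possible in the gas phase for 232 pairs: in the conductor-like model of acetonitrile the ranking comes out the same in 218, opposite in none, too close to call in 14; the pairs counted for the class include this pair.

On a further pair from this class, take the difference in the conductor-like model of acetonitrile to be its value in the gas phase: within 0.8 kcal/mol of that value eight times out of ten; the ranking is kept in 218 of 232 ranked pairs; a difference changes by 0.4 kcal/mol in the median, a reaction energy on its own shifts by 0.9 kcal/mol: at least twice as much; the counts compare one setting with the other and give no verdict on the continuum model.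

Carried over unchanged, this pair's difference would be off by 1.4 kcal/mol, outside the 0.8 kcal/mol allowed; in the gas phase no lower member can be named, while in the conductor-like model of acetonitrile the dimethylcarbamoyl member lies lower.

How often such an estimate holds was counted on some computed cases of the class; for further cases it may hold less often.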